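`CC(C)(C)O/[C:9]([CH:2]=[CH2:5])=[CH:8]/[CH:1]=[C:7]=O`

The bonds C7-C5, C1-C8, C9-C2, C7-C1, C8-C9 and C2-C5 are the ones to examine in `CC(C)(C)O/[C:9]([CH:2]=[CH2:5])=[CH:8]/[CH:1]=[C:7]=O>>CC(C)(C)O[C:9]1=[CH:2][CH2:5][C:7](=O)[CH:1]=[CH:8]1`. C7-C5 forms; it is the one new bond, and nothing breaks outright. C1-C8 rises to a double bond, and C9-C2 rises to a double bond. C7-C1 drops to a single bond, C8-C9 drops to a single bond, and C2-C5 drops to a single bond. The oxygen on C7 stays in place, and the tert-butoxy group stays on C9.

As drawn, from left to right, this step is a six-electron ring closure of a dienylketene to a cyclohexa-2,4-dienone.

What has to be known before anyone quotes a barrier for this step? Which kind of energy is meant, counted from which zero, and by which method? If one of these choices changes, does the figure stay put? A single number settles none of this until its terms are stated.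

The terms come first: what follows is electronic energy at ωB97M-V/def2-TZVP on geometries from B3LYP-D3(BJ)/def2-SVP in the gas phase wherever nothing else is named, with each barrier counted from the reactant at its lowest located minimum. On those terms, the climb to the saddle point comes out as a 13.5 kcal/mol barrier in electronic energy above the reactant at its lowest located minimum at ωB97M-V/def2-TZVP//B3LYP-D3(BJ)/def2-SVP in the gas phase.

The sceptic's next concern is the zero. The path of this step has a minimum at its reactant end, and that minimum is a starting point of its own. Counted from there, the same saddle point carries a 10.6 kcal/mol barrier in electronic energy above the minimum at the reactant end of the path at ωB97M-V/def2-TZVP//B3LYP-D3(BJ)/def2-SVP in the gas phase.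

Then comes the method. Suppose the structures stay untouched and only the method that evaluates their energy is exchanged: what becomes of the figure? With the saddle point and the minima on both sides kept as optimised at B3LYP-D3(BJ)/def2-SVP, the barrier in electronic energy above the reactant at its lowest located minimum in the gas phase comes to 10.8 kcal/mol at B3LYP-D3(BJ)/def2-SVP, 11.8 kcal/mol at B3LYP-D3(BJ)/def2-TZVP, 13.8 kcal/mol at M06-2X/6-311+G(d,p), 14.4 kcal/mol at M06-2X/def2-TZVP and 13.5 kcal/mol at ωB97M-V/def2-TZVP.

How does each of these compare with the level that produced the geometries? Staying with the same functional, set against B3LYP-D3(BJ)/def2-SVP, B3LYP-D3(BJ)/def2-TZVP//B3LYP-D3(BJ)/def2-SVP moves the barrier, counted from the reactant at its lowest located minimum, by 1.0 kcal/mol, which counts as about the same, both in electronic energy in the gas phase. For one other functional on two bases, set against B3LYP-D3(BJ)/def2-SVP, M06-2X/6-311+G(d,p)//B3LYP-D3(BJ)/def2-SVP raises the barrier, counted from the reactant at its lowest located minimum, by 2.9 kcal/mol, both in electronic energy in the gas phase, and set against B3LYP-D3(BJ)/def2-SVP, M06-2X/def2-TZVP//B3LYP-D3(BJ)/def2-SVP raises the barrier, counted from the reactant at its lowest located minimum, by 3.6 kcal/mol, both in electronic energy in the gas phase.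

One question about the surroundings remains: what happens to the count once a continuum encloses the molecule? For the first solvent, going from the gas phase to a conductor-like polarizable continuum model of acetonitrile at B3LYP-D3(BJ)/def2-SVP, in electronic energy, moves the barrier, counted from the reactant at its lowest located minimum, by 0.3 kcal/mol, which counts as about the same, and going from the gas phase to the SMD (solvation model based on density) continuum model of acetonitrile at B3LYP-D3(BJ)/def2-SVP, in electronic energy, moves the barrier, counted from the reactant at its lowest located minimum, by 0.3 kcal/mol, which counts as about the same. For the second, going from the gas phase to a conductor-like polarizable continuum model of toluene at B3LYP-D3(BJ)/def2-SVP, in electronic energy, moves the barrier, counted from the reactant at its lowest located minimum, by 0.1 kcal/mol, which counts as about the same, and going from the gas phase to the SMD (solvation model based on density) continuum model of toluene at B3LYP-D3(BJ)/def2-SVP, in electronic energy, moves the barrier, counted from the reactant at its lowest located minimum, by 0.7 kcal/mol, which counts as about the same.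

Where, finally, does the step lead?

The step has a reaction energy of -29.4 kcal/mol in electronic energy between the minima at the two ends of the path at B3LYP-D3(BJ)/def2-SVP in the gas phase.

The step shows a reaction energy of -30.1 kcal/mol in electronic energy between the minima at the two ends of the path at ωB97M-V/def2-TZVP//B3LYP-D3(BJ)/def2-SVP in the gas phase.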